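What the forecaster could see was the drawing: the two structures, the list of bonds that change, the level and the medium. What it could not see was any number from the calculation.

The drawing is `C[C:8](=O)[CH:3](C)/[N:6]=[CH:5]\O>>C[C:8](=O)[CH:5](O)/[N:6]=[CH:3]/C`. On the left, C8 is the carbonyl carbon of an acetyl group, and it is bonded to C3. C3 also carries a methyl group and a hydrogen and is bonded to N6. N6 is double-bonded to C5, which bears a hydroxyl group and a hydrogen. On the right the acetyl group stands on C5, and C3, with its methyl group, is double-bonded to N6. So C8-C5 forms and C3-C8 breaks in the same step, while C3-N6 rises to a double bond and C5-N6 drops to a single bond. The hydroxyl group stays on C5 and the methyl group stays on C3.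

The forecaster pictured this as the acetyl group moving from one end of the carbon-nitrogen-carbon chain to the other. It reasoned that the carbonyl carbon could stay bonded in part to both ends through a bridged arrangement. The forecaster thought that the methyl group and the hydroxyl group would make the two ends electronically alike, which is probably mistaken, since hydroxyl is a much stronger π donor than methyl. The forecaster judged that the gains and losses from moving the double bond away from the hydroxyl group would roughly cancel. The transition state should then sit near the middle of the path, with the breaking and forming bonds of nearly equal length and both well stretched. The forecaster argued that such a bridged shift would cost the carbonyl group its conjugation, and that the barrier would carry this cost, but the premise is mistaken: the carbonyl group sits between saturated carbons and has no conjugation to lose. The forecaster concluded with one figure for the barrier and one for each of the two carbon-carbon bonds at the transition state.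

Now to the calculation. At the saddle point the reacting atoms form a ring of four atoms. That saddle point carries a single imaginary frequency of 913i cm-1, and the path has a single stage.

Take the breaking bond, C3-C8. The optimised structure has a C3-C8 distance of 1.54 Å at the reactant end of the path. The saddle point has a C3-C8 distance of 2.08 Å at the transition state. The forecast of 2.15 Å for C3-C8 is 0.07 Å longer than the calculated value and counts as a hit.

Next comes the forming bond, C8-C5. The saddle point shows a C8-C5 distance of 2.07 Å. The forecast of 2.20 Å for C8-C5 is 0.13 Å longer than the calculated value and counts as a hit. The finished bond has a C8-C5 distance of 1.55 Å at the product end of the path.

How far has each bond come at the top of the pass? Bond orders give a second measure: bond orders are Wiberg bond orders in the IAO basis and charges are IAO charges, at B3LYP-D3(BJ)/def2-SVP. The carbon-carbon pair at the saddle point shows a bond order of 0.37 for C8-C5 at the transition state and a bond order of 0.39 for C3-C8. The two carbon-nitrogen bonds of the ring show a bond order of 1.30 for C3-N6 and a bond order of 1.27 for C5-N6. In terms of progress, C8-C5 has made 39% of its change in bond order, and C3-C8 has made 60% of its change in bond order. At the transition state, C8-C5 is less advanced than C3-C8. The motion over the pass tells its own part of this: of the stretching of the two forming and breaking bonds in the imaginary mode, C8-C5 makes up 47%. On average the two forming and breaking bonds stand at 50% of their change in bond order at the transition state. The blind forecast that the transition state would be central holds: the saddle point is central.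

The charges are worth reading in pairs. The calculation has C5 with a charge of 0.23 e at the reactant end of the path and C5 with a charge of 0.12 e at the transition state. The carbonyl carbon gives C8 with a charge of 0.39 e at the reactant end of the path and C8 with a charge of 0.38 e at the transition state.

That leaves the energy. Barriers are counted from the minimum at the reactant end of the path; unless something else is named they are given in electronic energy, in the gas phase, at ωB97M-V/def2-TZVP//B3LYP-D3(BJ)/def2-SVP. The two ends of the path are separated by a 4.9 kcal/mol reaction energy in electronic energy between the minima at the two ends of the path at ωB97M-V/def2-TZVP//B3LYP-D3(BJ)/def2-SVP in the gas phase. At this level the step is more uphill than the forecaster expected when it judged that the gains and losses would roughly cancel.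

How high is the pass itself? On the geometries optimised at B3LYP-D3(BJ)/def2-SVP, the saddle point's and those of the minima on both sides, the barrier in electronic energy above the minimum at the reactant end of the path in the gas phase comes to 75.1 kcal/mol at B3LYP-D3(BJ)/def2-SVP, 76.6 kcal/mol at M06-2X/def2-TZVP and 79.0 kcal/mol at ωB97M-V/def2-TZVP. The blind forecast of 38.0 kcal/mol for the barrier in electronic energy above the minimum at the reactant end of the path at ωB97M-V/def2-TZVP//B3LYP-D3(BJ)/def2-SVP in the gas phase lies 41.0 kcal/mol under the calculated value.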